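Here is the molecule for our note: `[cH:12]1nc(NCCC)s[c:5]1-[c:3]1[cH:10]nc[cH:8][c:11]1-[c:4]1[cH:7]ccc[c:1]1[Cl:2]`. The neural network potential OrbMol v2 supplied coordinates and energies. Start at the propyl chain, walk along it to the amine nitrogen, and step onto the thiazole at the carbon that lies between the ring nitrogen and the sulfur. Carry on around that ring past C12, which holds a hydrogen, to C5, which sits beside the sulfur. From C5 a single bond leads to C3 of a pyridine. C3 has C10 on one side, and C10 leads to the pyridine nitrogen. On its other side is C11, across the ring from that nitrogen. C11 carries a chlorophenyl ring through C11-C4, and that bond is our moving part.

No bond forms or breaks: this is the passage of two joined aromatic rings through a common plane. The drawing gives one structure for both ends of the path. Around C11-C4, C3 bears an aryl ring, C8 bears a hydrogen, C1 bears a chlorine and C7 bears a hydrogen.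

That leaves several questions open. Which neighbours have to slide past each other? Does the thiazole sit still during the passage? How far do the rings turn, at the ends of the path and at the crossing? Does the angle at C4 open up to make room? How tight does each meeting get? What does the crossing cost, and do the end forms come out level?

Going through the plane brings C3 past C7 and C8 past C1. The group joined through C5-C3 turns as well. At the saddle point the twist of one ring against the other comes to 2°; it is about 70° in the form it leaves and about 70° in the form it reaches. At the transition state the dihedral angle C3-C11-C4-C1 comes to 178°. The angle C11-C4-C1 is 123° in the form it leaves, 127° in the transition structure and 122° in the form it reaches. The potential stands in for ωB97M-V in def2-TZVPD. Where C3 passes C7, the nearest approach is C5···H7 at 2.09 Å. At the saddle point, where C8 meets C1, H8···Cl2 is down to 2.23 Å.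

The scale is gas-phase electronic energy, from the first minimum. The passage goes over a saddle point 16.3 kcal/mol above the start. The path was followed from one starting conformer. The end minus the start comes to 0.6 kcal/mol, and the two count as level. Only this passage was computed, not the one that brings C3 past C1.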